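The azide `[N-:2]=[N+:6]=[N:1]c1cccc(Cl)c1` carries a chlorophenyl ring on N1, the nitrogen bonded to that ring; N6 is the central nitrogen and N2 the unsubstituted terminal one. The chlorine stands meta to the azide group. The partner `C[C:9]1=[CH:4]C1` is a three-membered ring with its double bond between C9 and C4: C9 bears the methyl group, C4 bears a hydrogen, and the third ring atom is a methylene carbon. The two ends of the azide differ, and so do the two ends of the double bond, so two orientations are open to the pair. Both join N1 and N2 to the two alkene carbons and give a bicyclic product, in which a five-membered ring holding all three nitrogens shares C9 and C4 with the three-membered ring.

On the path named methyl-bearing carbon at substituted nitrogen, N1-C9 and N2-C4 form: `Clc1cccc([N:1]=[N+:6]=[N-:2])c1.C[C:9]1=[CH:4]C1>>C[C@@:9]12C[C@@H:4]1[N:2]=[N:6][N:1]2c1cccc(Cl)c1`. On the path named methyl-bearing carbon at terminal nitrogen, N1-C4 and N2-C9 form: `Clc1cccc([N:1]=[N+:6]=[N-:2])c1.C[C:9]1=[CH:4]C1>>C[C@@:9]12C[C@@H:4]1[N:1](c1cccc(Cl)c1)[N:6]=[N:2]2`. On either path C4-C9 and N1-N6 drop to single bonds, and at the transition state the reacting atoms form a ring of five atoms.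

From the structures one would expect the methyl group to be a weak donor that puts the largest orbital coefficient of the alkene on C4. The forecaster reasoned that C9 would be the more electrophilic end of the double bond. It reasoned that N2 would be the electrophilic end of the azide and that N1 would act as the nucleophilic end. Matched end to end, C4 should bond to N2 and C9 should bond to N1. The forecaster thought that the chlorine on the ring would sharpen this preference. The forecaster expected that the aryl group beside the methyl group would trim this bias and leave it standing. The forecaster expected that the path with the methyl-bearing carbon at substituted nitrogen would have the lower barrier.

Energies are given in electronic energy at ωB97M-V/def2-TZVP//B3LYP-D3(BJ)/def2-SVP in the gas phase, unless something else is named, and a barrier is counted from the separated molecules. As to the barriers in the calculation, the blind forecast that the methyl-bearing carbon at substituted nitrogen path would have the lower barrier does not hold: the barrier in electronic energy above the separated molecules at ωB97M-V/def2-TZVP//B3LYP-D3(BJ)/def2-SVP in the gas phase on the methyl-bearing carbon at substituted nitrogen path, 14.8 kcal/mol, and that on the methyl-bearing carbon at terminal nitrogen path, 15.7 kcal/mol, are about the same. Counted as a gap, the barrier in electronic energy above the separated molecules at ωB97M-V/def2-TZVP//B3LYP-D3(BJ)/def2-SVP in the gas phase of the methyl-bearing carbon at terminal nitrogen path and that of the methyl-bearing carbon at substituted nitrogen path lie 0.9 kcal/mol apart, which counts as about the same. The methyl-bearing carbon at substituted nitrogen path and the methyl-bearing carbon at terminal nitrogen path lie too close to name a winner.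

How far have the forming bonds come in the computed structures? By bond order is meant the Wiberg bond order in the IAO basis, at B3LYP-D3(BJ)/def2-SVP. Bond by bond, N1-C9 has made 21% of its change in bond order at the transition state of the methyl-bearing carbon at substituted nitrogen path, and N2-C4 has made 28% of its change in bond order. The rival orientation has its own pair: N1-C4 has made 24% of its change in bond order at the transition state of the methyl-bearing carbon at terminal nitrogen path, and N2-C9 has made 26% of its change in bond order. Read across the two paths, the mean share of their change in bond order that the two forming bonds have made at the transition state of the methyl-bearing carbon at substituted nitrogen path, 25%, and that at the transition state of the methyl-bearing carbon at terminal nitrogen path, 25%, are about the same. The transition state is early in both paths. The balance between the two new bonds is a separate question: the synchronicity at the transition state of the methyl-bearing carbon at terminal nitrogen path, 0.96, is larger than that at the transition state of the methyl-bearing carbon at substituted nitrogen path, 0.87.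

Beyond the transition states lie the two isomeric products, and the reaction energy in electronic energy between the separate, relaxed molecules of the two sides at ωB97M-V/def2-TZVP//B3LYP-D3(BJ)/def2-SVP in the gas phase on the methyl-bearing carbon at substituted nitrogen path, -54.7 kcal/mol, is higher than that on the methyl-bearing carbon at terminal nitrogen path, -56.0 kcal/mol. A second look at the barriers gives a barrier of 9.0 kcal/mol in electronic energy above the separated molecules at B3LYP-D3(BJ)/def2-SVP in the gas phase on the methyl-bearing carbon at substituted nitrogen path. Beside it stands a barrier of 10.0 kcal/mol in electronic energy above the separated molecules at B3LYP-D3(BJ)/def2-SVP in the gas phase on the methyl-bearing carbon at terminal nitrogen path.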